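`C[C:3](=O)[CH2:1][CH:6]=O`

In the drawing a ketone carbon, C3, bearing a methyl group, and an aldehyde carbon, C6, bearing H6, stand on either side of one methylene carbon, C1: `C[C:3](=O)[CH2:1][CH:6]=O>>C[CH:3]=O.O=[C:6]=[CH2:1]`. What changes in this step is this: a carbon-hydrogen bond forms, a carbon-carbon bond breaks, a carbon-hydrogen bond breaks and a carbon-carbon single bond becomes a double bond; the class of this step holds steps that start from one molecule, taken from two public data sets and computed anew, that share one pattern of such changes with it. The class takes in which changing bonds share an atom and leaves out all else in a structure; in size the members go up to 10 non-hydrogen atoms. The starting material `C[C:3](=O)[CH2:1][CH:6]=O` is a single open-chain keto aldehyde with four carbons in its backbone. H6 is the aldehyde hydrogen. C3 and C6 are both carbonyl carbons, and they have no bond to each other in the reactant, with C1 and its two hydrogens between them. In the step H6 passes from C6 to C3: the C6-H6 bond breaks and the C3-H6 bond forms. The C3-C1 bond breaks in the same step, which cuts the chain into two fragments of two carbons each. The C1-C6 bond rises to a double bond. At the saddle point C3, C1, C6 and H6 form a ring of four atoms. Two molecules result: acetaldehyde `C[CH:3]=O`, in which C3 now bears the former H6 as a new aldehyde hydrogen, and ketene `[CH2:1]=[C:6]=O`, in which C6 now bears no hydrogen and C1 is a terminal methylene. The geometries come from B3LYP-D3(BJ)/def2-SVP; the barriers, electronic energies in the gas phase, count from the minimum at the reactant end of the path. From B3LYP-D3(BJ)/def2-SVP to ωB97M-V/def2-TZVP this step's barrier goes from 64.3 kcal/mol to 70.5 kcal/mol: by +6.2 kcal/mol. Over 309 steps of the class, computed alike, that change has a median of +2.7 kcal/mol; its middle eight tenths run from +0.1 kcal/mol to +5.4 kcal/mol: this step lies over the upper end of that span. For a next step of this class computed alike, add the class's median to its barrier at B3LYP-D3(BJ)/def2-SVP and allow 2.7 kcal/mol either way for the barrier at ωB97M-V/def2-TZVP: it held in eight of ten or more of these steps. This step's own barriers, 64.3 kcal/mol at B3LYP-D3(BJ)/def2-SVP and 70.5 kcal/mol at ωB97M-V/def2-TZVP, differ by 6.2 kcal/mol; with the median added the sum reads 67.0 kcal/mol and misses by 3.5 kcal/mol: outside the allowance. The 309 steps counted include this step.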